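`O=[C:8]=[CH2:2].O=[C:5]=[CH:1]F`

Which bonds between C1, C2, C5 and C8 have to be made, and which have to give way, when you read `O=[C:8]=[CH2:2].O=[C:5]=[CH:1]F>>O=[C:8]1[CH2:2][C:5](=O)[C@@H:1]1F`? As drawn, from left to right, this step is a [2+2] cycloaddition of two ketenes to a cyclobutane-1,3-dione. On the left you have ketene, with C8 double-bonded to C2, and fluoroketene, with C5 double-bonded to C1. And on the right? You have one molecule, a four-membered ring of carbon atoms with two ketone groups and one fluorine. Which bonds are new there? C2-C5 forms, and C8-C1 forms. Follow the ring from C8 and you pass through C2, C5 and C1, then return to C8. What is gone? C2-C8 drops to a single bond, and C1-C5 drops to a single bond. What sits at the reacting atoms? You find two hydrogens on C2, and the fluorine and one hydrogen on C1. C5 and C8 are the ketone carbons, each with its oxygen. By reaction energy is meant the difference between the separate, relaxed molecules of the two sides; the comparison is of electronic energies in the gas phase; one set of geometries, optimised at B3LYP-D3(BJ)/def2-SVP, serves both levels. For this step the calculation gives a reaction energy of -33.7 kcal/mol at B3LYP-D3(BJ)/def2-SVP and of -27.8 kcal/mol at B3LYP-D3(BJ)/def2-TZVP; the shift is +5.9 kcal/mol. Within the class, over 52 counted steps, the same change of level shifts the reaction energy by +6.9 kcal/mol in the median, by +6.0 kcal/mol to +8.0 kcal/mol in eight of ten; this step, not one of those counted, lies under that span. For a further step in this class, the reaction energy at B3LYP-D3(BJ)/def2-TZVP is estimated as the one at B3LYP-D3(BJ)/def2-SVP plus 6.9 kcal/mol, with a margin of 1.1 kcal/mol, as far as that span reaches from the median; such a margin covers the move from one level to the other and says nothing of the error left at the second. For this step the rule yields -33.7 kcal/mol plus 6.9 kcal/mol, that is -26.8 kcal/mol; the calculation at B3LYP-D3(BJ)/def2-TZVP has -27.8 kcal/mol, 1.0 kcal/mol away, inside the margin; a step beyond the span's end nearer the median can still lie inside the margin, which is the span's longer side. On the same geometries the more reliable ωB97M-V/def2-TZVP gives this step a reaction energy of -33.7 kcal/mol.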